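Look at the board with me: `CC(C)(C)c1ccc[c:6]([N:7]=[N+:9]=[N-:4])[n:1]1>>CC(C)(C)c1ccc[c:6]2[n:7][n:9][n:4][n:1]12`. The forecaster thought at once that the azide group would have to bend before N4 could reach the lone pair on N1. The step drawn here, read from left to right, is an azide-tetrazole ring closure.

What can you read off the drawing? On the left stands a six-membered ring with one ring nitrogen, N1. The azide chain hangs on C6, running N7, N9, N4. The tert-butyl group stands on the other carbon next to N1. One new bond is drawn: N1-N4 forms. The product carries a new five-membered ring fused to the six-membered one.

What would you guess for the barrier? The forecaster expected the climb to be paid for by two demands, the bending of the azide and the turning of the lone pair on N1 toward N4. The forecaster reasoned that the tert-butyl group would push the barrier upward. The forecaster argued that N4 would be forced into the neighbourhood of that group, and that the closed product would keep N4 in contact with it. The forecaster mistakenly held that electron release from that group should also favour the open azide over the fused ring, whereas electron release generally favours the fused ring. The forecaster concluded that these effects would outweigh a slight help to the lone pair on N1.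

And where would the transition state lie? The forecaster pictured the new bond as partly made at that point. A closure neither strongly downhill nor strongly uphill should place its transition state near the middle of the path.

Now to the calculation. How high is the climb? For all the energies that come, the level is ωB97M-V/def2-TZVP//B3LYP-D3(BJ)/def2-SVP in the gas phase, the energies are given in free energy (harmonic, 1 atm) and a barrier is counted from the minimum at the reactant end of the path, unless something else is named. The calculation gives a 19.9 kcal/mol barrier at ωB97M-V/def2-TZVP//B3LYP-D3(BJ)/def2-SVP in the gas phase, in free energy (harmonic, 1 atm), above the minimum at the reactant end of the path. The blind forecast of 23.0 kcal/mol for the barrier in free energy (harmonic, 1 atm) above the minimum at the reactant end of the path at ωB97M-V/def2-TZVP//B3LYP-D3(BJ)/def2-SVP in the gas phase turned out 3.1 kcal/mol too high.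

Where does the path end? This closure finishes with a reaction energy of -1.4 kcal/mol at ωB97M-V/def2-TZVP//B3LYP-D3(BJ)/def2-SVP in the gas phase, in free energy (harmonic, 1 atm), between the minima at the two ends of the path. What sort of saddle point lies between the two minima? It has a single imaginary frequency of 266i cm-1. Along the path the bonds change in one stage.

Turn now to the bond that closes the ring, N1-N4. The finished ring has N1-N4 measuring 1.36 Å at the product end of the path. The optimised saddle point has N1-N4 measuring 2.00 Å at the transition state. The forecast of 1.95 Å for N1-N4 turned out 0.05 Å too short, which counts as a hit.

Next, the electrons. The bond orders are of Wiberg's kind, in the IAO basis and the charges are IAO charges, at B3LYP-D3(BJ)/def2-SVP. Take the two atoms of the new bond in turn. For the ring nitrogen, the calculation sets a charge of -0.33 e on N1 at the reactant end of the path beside a charge of -0.20 e on N1 at the transition state. For the azide terminus, the pair is a charge of -0.14 e on N4 at the reactant end of the path and a charge of -0.09 e on N4 at the transition state.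

How far has the closure come at the saddle point? There you find an N1-N4 bond order of 0.44, a C6-N7 bond order of 1.16 and an N9-N4 bond order of 2.08. N1-N4 stands at 36% of its change in bond order. As to the look of the transition state, the blind forecast that the transition state would be central does not hold: this is an early transition state.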